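`C[S@@:7]([CH2:5][CH3:4])=[N:8]S(=O)(=O)C(F)(F)F`

On sulfur S7 of the reactant in `C[S@@:7]([CH2:5][CH3:4])=[N:8]S(=O)(=O)C(F)(F)F>>[CH2:4]=[CH2:5].C[S:7][NH:8]S(=O)(=O)C(F)(F)F` sit a methyl group, an ethyl group and the nitrogen N8, drawn with a double bond to S7. The ethyl group is attached through its methylene carbon C5; its terminal carbon C4 carries three hydrogens, H4 among them. N8 bears a sulfonyl group, whose sulfur holds two oxygens and a trifluoromethyl group. This reactant is a sulfilimine with a stereocentre at S7. One molecule goes in and two come out in one drawn step. H4 passes from carbon to nitrogen: the H4-C4 bond breaks and the H4-N8 bond forms. In the same step the C5-S7 bond breaks, which detaches the ethyl carbons from sulfur. The C4-C5 bond rises to a double bond, and C4 and C5 leave as ethylene. The other product is a sulfenamide: S7 now bears a single bond to N8, and N8 bears the former H4. 40 reactions that we have computed ourselves make up a card (a summary in numbers, counted over reactions of one class) of this reaction's class: each is, as drawn, a syn elimination of a sulfilimine over five centres, the nitrogen taking the beta hydrogen, giving an alkene and a sulfenamide; without exception they start from an N-acylsulfilimine with an ethyl group or a tert-butyl group on sulfur, or an N-sulfonylsulfilimine with an ethyl group or a tert-butyl group on sulfur. A barrier counts from the minimum at the reactant end of the path; all energies are electronic, at ωB97M-V/def2-TZVP//B3LYP-D3(BJ)/def2-SVP in the gas phase. Eight of ten barriers of the card lie between 30.0 kcal/mol and 35.7 kcal/mol; the median is 33.9 kcal/mol. On its own members, one left out at a time, the card's estimate errs by 1.7 kcal/mol on the mean and stays within two kcal/mol for 70% of them. For this reaction the estimate, the median of the other members, is 33.7 kcal/mol. Computed, this reaction's barrier comes to 35.9 kcal/mol. That lies over the upper end of the span of the card's middle eight tenths. The estimate came out 2.2 kcal/mol too low, a miss larger than the card's mean error of 1.7 kcal/mol. At the saddle point, eight of ten of the card's reactions show H4-N8 at 1.40 Å to 1.47 Å; estimate 1.43 Å, calculation 1.41 Å; eight of ten of the card's reactions show H4-C4 at 1.25 Å to 1.30 Å; estimate 1.28 Å, calculation 1.29 Å; eight of ten of the card's reactions show C5-S7 at 2.39 Å to 2.55 Å; estimate 2.41 Å, calculation 2.44 Å.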